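What barrier does the step `[CH:3]#[N+:2][S-:9].C[C:5](C)=[CH:7]c1c(F)c(F)c(F)c(F)c1F>>C[C:5]1(C)[CH:3]=[N:2][S:9][C@@H:7]1c1c(F)c(F)c(F)c(F)c1F` have, and what does its transition state look like?

The forecaster reasoned that the two methyl groups on C5 would turn that carbon into a quaternary centre and raise the barrier. It thought that the same methyl groups should keep C3-C5 from being very short at the transition state. The forecaster reasoned that sulfur-carbon bonds would be long by nature because sulfur was large and soft. It expected S9-C7 to be distinctly longer than C3-C5 at the transition state, although C3-C5 would have come further in relative terms. The forecaster argued that joining two molecules would cost translational and rotational freedom. It reasoned that this loss would add an entropic penalty and lift the free energy barrier well above the electronic one. A strongly exothermic step should pull the transition state toward the reactants. The forecaster judged that the partial bonds would be substantially developed, and it concluded that the position would be central.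

The step drawn here, read from left to right, is a 1,3-dipolar cycloaddition of a nitrile sulfide to an alkene. Partner A is `[CH:3]#[N+:2][S-:9]`, which bears N2, C3 and S9, and partner B is `C[C:5](C)=[CH:7]c1c(F)c(F)c(F)c(F)c1F`, which bears C5 and C7. C3 and S9 are the two ends of partner A, with N2 between them. C5 bears the two methyl groups, and C7 bears the pentafluorophenyl group and one hydrogen. The product as drawn holds a five-membered ring with one sulfur and one nitrogen in it. Two bonds form, C3-C5 and S9-C7, while C5-C7 drops to a single bond and C3-N2 drops to a double bond.

The calculation locates a saddle point with a single imaginary frequency of 371i cm-1, and the path runs in one stage. The optimised structure has C3-C5 measuring 2.19 Å at the transition state. The forecast of 2.25 Å for C3-C5 was 0.06 Å too long, which counts as a hit. At the sulfur end, the same structure has S9-C7 measuring 2.89 Å. The forecast of 2.55 Å for S9-C7 was 0.34 Å too short. The finished ring has C3-C5 measuring 1.53 Å at the product end of the path and S9-C7 measuring 1.87 Å.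

What does the climb to this point cost? For all energies from here on, unless something else is named, an energy here is a free energy (harmonic, 1 atm) at ωB97M-V/def2-TZVP on geometries from B3LYP-D3(BJ)/def2-SVP in the gas phase, and a barrier is counted from the complex of the two partners. Between the frontier orbitals of the two partners, the gap from the HOMO of partner B to the LUMO of partner A at B3LYP-D3(BJ)/def2-SVP, 6.0 eV, is larger than the gap from the HOMO of partner A to the LUMO of partner B at B3LYP-D3(BJ)/def2-SVP, 5.0 eV. Both partners must change shape to meet, and on the electronic side, the 13.2 kcal/mol of electronic energy to distort partner A, the 8.1 kcal/mol of electronic energy to distort partner B and the electronic interaction energy of -15.7 kcal/mol between them add up to the barrier of 5.6 kcal/mol in electronic energy above the separated molecules at B3LYP-D3(BJ)/def2-SVP in the gas phase. The calculation then arrives at a barrier in free energy (harmonic, 1 atm) above the complex of the two partners at ωB97M-V/def2-TZVP//B3LYP-D3(BJ)/def2-SVP in the gas phase that comes to 21.0 kcal/mol. The blind forecast of 27.0 kcal/mol for the barrier in free energy (harmonic, 1 atm) above the complex of the two partners at ωB97M-V/def2-TZVP//B3LYP-D3(BJ)/def2-SVP in the gas phase was 6.0 kcal/mol too high. Beyond the saddle point, the path ends with a reaction energy of -35.1 kcal/mol in free energy (harmonic, 1 atm) between the minima at the two ends of the path at ωB97M-V/def2-TZVP//B3LYP-D3(BJ)/def2-SVP in the gas phase.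

The last question concerns the look of the transition state. Bond orders are Wiberg bond orders in the IAO basis and charges are IAO charges, at B3LYP-D3(BJ)/def2-SVP. How far have the bonds come at that point? The new bonds show a bond order of 0.29 for C3-C5 at the transition state and a bond order of 0.21 for S9-C7. Within the partners, the structure has a bond order of 2.23 for C3-N2 and a bond order of 1.54 for C5-C7. In the motion across the saddle point, C3-C5 makes up 90% of the stretching of the two forming bonds in the imaginary mode, and S9-C7 makes up 10% of the stretching of the two forming bonds in the imaginary mode. Measured against the whole path, C3-C5 stands at 30% of its change in bond order at the transition state, and S9-C7 stands at 22% of its change in bond order. The two forming bonds have made 26% of their change in bond order on average. The blind forecast that the transition state would be central does not hold: the transition state is early.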